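All that lay before the forecaster were the structures, the bonds that change and the setting of the calculation; it saw no number from that calculation. The reaction as drawn is `c1c2nccc(-n3cc(Cn4cnc5[c:4]([Cl:8])nc(Cl)nc54)nn3)c2ccc1.[O-:9][c:2]1ccccc1>>c12c(cccc2)nccc1-n1nnc(Cn2cnc3c2nc(Cl)n[c:4]3[O:9][c:2]2ccccc2)c1.[Cl-:8]`. The substrate bears two chlorine atoms, and Cl8 on C4 is the one that leaves. The phenoxide carries its formal negative charge on O9, which is bonded to C2. C4-O9 forms and C4-Cl8 breaks. In the products, O9 bridges C4 and C2, and chloride stands alone. The drawing shows an attack of an anionic nucleophile at a halogen-bearing aromatic carbon.

The forecaster reasoned that the flanking ring nitrogen, the fused imidazole and the second chlorine activated C4 strongly. It expected a single transition state with a nearly tetrahedral ring carbon. The forecaster thought phenoxide a stabilised and fairly weak nucleophile that would hold poorly onto the ring. The highest point should therefore lie where the oxygen was still forming its bond. The carbon-oxygen distance should be clearly bonding but unfinished. The carbon-chlorine bond should be stretched but unbroken. For the barrier, the forecaster assumed that the anion lay well stabilised in the gas phase against the ring hydrogens and the methylene bridge of the substrate. Part of that stabilisation should be given up as charge localised for attack at C4. The forecaster weighed that loss against the activation of the ring to reach its figure.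

For the numbers that answer these questions, gas-phase free energy (low modes treated after Grimme, 298 K, 1 atm) is meant, measured from the two partners' complex. The neural network potential OrbMol v2 produced both energies and geometries.

This step has a 7.7 kcal/mol barrier. The blind forecast of 13.0 kcal/mol for the barrier lies 5.3 kcal/mol over the calculated value. The energy balance of the step comes to a -30.5 kcal/mol reaction energy from start to end of the path, where the products remain together as one complex. The start is one located arrangement of the partners, in one conformer, which need not be the lowest.

Next comes the geometry of the saddle point. GFN2-xTB yielded both the charges and the Wiberg bond orders. The computation gives a bond order of 0.31 for C4-O9 in the transition structure, a bond order of 0.97 for C4-Cl8 and a bond order of 1.27 for C2-O9. The computed structure shows C4-O9 of length 2.02 Å at the saddle point. The guess of 1.80 Å for C4-O9 is 0.22 Å shorter than the calculated value. For the bond to the leaving chlorine, the computed geometries give a C4-Cl8 length of 1.73 Å in the path's first minimum and C4-Cl8 measuring 1.74 Å in the transition structure. The forecast of 2.02 Å for C4-Cl8 is 0.28 Å longer than the calculated value. The potential mimics ωB97M-V/def2-TZVPD. To agree with DFT on similar steps, the energy of the saddle point was lowered by three tenths of a kcal/mol.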